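Nothing gets taken on trust here, so the drawings come first. `O[CH:12]1O[C:7](=[O:5])C[CH:1]1[OH:3]>>O[CH:12]1O[C:7]1(C[CH:1]=[O:3])[OH:5]` is the first reaction; `C[C:8](=[O:11])[CH2:4][C:9]#N>>C[C:8]([O:11][C:9]#N)=[CH2:4]` is the second reaction. Count the atoms on each side of either arrow and the tally comes out even: each product is an isomer of its reactant.

Start with the first reaction, and with what goes in. The reactant `[O:5]=[C:7]1C[CH:1]([OH:3])[CH:12](O)O1` is a lactone, a five-membered ring of four carbons and one oxygen. C7 is the carbonyl carbon, double-bonded to O5 and joined to the ring oxygen. Next to C7 stands a methylene group, and beyond it C1, which carries a hydroxy group through O3, with H3 on that oxygen. C12 closes the ring between C1 and the ring oxygen, and it bears a hydroxy group of its own.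

What actually changes? The ring bond C12-C1 breaks. C7-C12 forms. The hydrogen H3 changes partners: O3-H3 breaks and O5-H3 forms. C1-O3 rises to a double bond, and C7-O5 drops to a single bond. At the transition state the reacting atoms form a ring of six atoms: C12, C1, O3, H3, O5 and C7, in that sequence around the ring.

The drawn product `[O:3]=[CH:1]C[C:7]1([OH:5])O[CH:12]1O` holds things the reactant lacks. It has a three-membered ring of C7, C12 and the old ring oxygen, an epoxide. C1 is now an aldehyde carbon at the end of a side chain, tied through the methylene group to C7. O5 and H3 make a hydroxy group on C7. A check of C7 in the product finds four single bonds: to the ring oxygen, to C12, to the methylene carbon and to O5. C12 keeps its hydroxy group, and the lactone carbonyl is gone. The bonds to hydrogen in the drawn reactant sit on C12, on C1, on the methylene carbon and on the two hydroxy oxygens. The level is ωB97M-V/def2-TZVP on geometries from B3LYP-D3(BJ)/def2-SVP in the gas phase throughout; each barrier is counted from the minimum at the reactant end of the path. Temperature 298.15 K; zero-point and thermal terms from a frequency calculation at B3LYP-D3(BJ)/def2-SVP. The first reaction's barrier in kcal/mol: electronic energy 86.7; with zero-point energy 81.6; enthalpy 81.6; free energy (harmonic, 1 atm) 81.8; free energy (low modes after Grimme, 1 M) 81.7.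

The second reaction gets the same scrutiny. Its reactant `C[C:8](=[O:11])[CH2:4][C:9]#N` is an open chain. A methyl group stands on C8, and C8 is double-bonded to O11 as a ketone. Then comes the methylene carbon C4, and then C9, which carries the nitrile nitrogen through a triple bond.

Which atoms trade partners here? O11-C9 forms. C4-C9 breaks. C8-C4 rises to a double bond, and C8-O11 drops to a single bond. The cyano group has moved from carbon to oxygen, and C9 keeps its triple bond to nitrogen on both sides of the arrow. At the transition state the reacting atoms form a ring of four atoms: C8, C4, C9 and O11. The product `[CH2:4]=[C:8](C)[O:11][C:9]#N` ends with C4 as a methylene end, double-bonded to C8, and with the cyano group bound through O11 to C8. A check of C8 in the product finds the methyl carbon, O11 and the double bond to C4. The hydrogens sit on the methyl group and on C4 at both ends of the arrow. The barrier of the second reaction, kind by kind, in kcal/mol: 85.2 (electronic energy), 83.4 (with zero-point energy), 83.0 (enthalpy), 84.6 (free energy, harmonic, 1 atm), 84.2 (free energy, low modes after Grimme, 1 M). A move of the standard state from 1 atm to 1 M changes neither free-energy barrier: one species goes in and one saddle point comes out in each reaction. The low modes' treatment after Grimme moves the first reaction's barrier by -0.1 and the second's by -0.4 kcal/mol in the last step, apart from the standard state.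

Back to the drawings, then, with both in view. Each reactant carries a carbonyl group, and in each drawing that carbonyl ends as a carbon-oxygen single bond. Each drawing also breaks a carbon-carbon bond. The new bond differs: carbon to carbon in the first reaction, oxygen to carbon in the second reaction. The first reaction opens a five-membered ring and closes a three-membered one, while the second reaction starts and ends as an open chain. The first reaction carries hydroxy groups and a ring oxygen; the second reaction carries a nitrile nitrogen. Of the contrasts on view, one concerns where the hydrogens stand: one or more of the bonds that form or break in the first reaction end at a hydrogen atom, in the second reaction none does; both start from one molecule and end as one; the two are paired because their electronic barriers lie within 5.0 kcal/mol, their heavy atoms within three, they share no molecule and are not of one class. The first reaction's barrier is the higher by 1.5 kcal/mol in electronic energy and the lower by 2.5 kcal/mol in free energy (low modes after Grimme, 1 M): the two have changed places. Zero-point energy changes the first reaction's barrier less the second's by -3.3, the step to enthalpy by +0.4, the step to free energy by -1.4 and the last step by +0.3 kcal/mol; a plus raises the first reaction's barrier against the second's. The largest of the four parts is that of zero-point energy; among pairs of this kind (a hydrogen at the changing bonds in one reaction alone; both from one molecule to one) chosen as this one is, computed alike, in which one step leads at all, it is that step in 74 of every 100. Zero-point energy shifts the first reaction's barrier by -5.1 and the second reaction's by -1.8 kcal/mol; the lower of the two steps is the first reaction's. The bond O3-H3 sits in the hydroxy group that C1 carries in the ring of the drawn reactant. Before anything changes the first reaction has six bonds to hydrogen as drawn, the second five. Above 2,500 cm-1 the first reaction has six modes in the reactant and five at the saddle point, the second five and five; in both the first count equals the number of bonds to hydrogen atoms; in the first reaction one bond to hydrogen breaks, O3-H3, and one such mode is missing at the saddle point; in the second reaction none breaks and none is missing. Of the two zero-point steps the modes above 2,500 cm-1 give -5.4 in the first reaction and +0.2 kcal/mol in the second, the lower in the first reaction; all other modes together give +0.3 in the first and -2.0 kcal/mol in the second. The zero-point step is the lower where a hydrogen is among the atoms whose bonds form or break, as in 79 of 100 pairs of this kind; here every pair of the kind is counted, whichever step leads, and only the two zero-point steps are compared. The modes above 2,500 cm-1 are the stretches of the bonds to hydrogen; in the first reaction the hydrogen whose bond breaks has no such stretch at the saddle point, and that stretch's zero-point energy comes off the barrier; all other modes together close again 2.3 kcal/mol of the gap of 5.6 kcal/mol that the modes above 2,500 cm-1 put between the two zero-point steps.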